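Two bonds have to be made in `CC[N-:9]/[N+:6](C)=[N:5]/C.COC(=O)[CH:7]=[CH2:3]>>CC[N:9]1[N:6](C)[N:5](C)[C@@H:7](C(=O)OC)[CH2:3]1`, N5-C7 and N9-C3, and in the drawing no pair of bonded atoms comes apart. The step drawn here, read from left to right, is a 1,3-dipolar cycloaddition of an azimine to an alkene. The dipole `CC[N-:9]/[N+:6](C)=[N:5]/C` is an open chain of three nitrogens: N9 carries an ethyl group and a formal negative charge, N6 in the middle carries a methyl group and a formal positive charge, and N5 at the other end carries a methyl group and is drawn with a double bond to N6. The alkene `[CH2:3]=[CH:7]C(=O)OC` is methyl acrylate, in which C7 bears the methoxycarbonyl group and one hydrogen and C3 is the methylene end. N5-N6 drops to a single bond, and C7-C3 drops to a single bond. The product `CC[N:9]1[CH2:3][C@H:7](C(=O)OC)[N:5](C)[N:6]1C` carries no formal charge and is a saturated five-membered ring of three nitrogens and two carbons. In it C7 is a stereocentre, drawn with one configuration. The transition state is exo, with the methoxycarbonyl group as reference, and s-cis at the carbonyl group on C7. No structure was relaxed in a solvent model: each such model acts on the gas-phase geometries as they are; a barrier is counted from the separated molecules; every barrier here is an electronic energy at B3LYP-D3(BJ)/def2-SVP. This step's barrier stands at 6.4 kcal/mol in the gas phase and at 8.6 kcal/mol in a conductor-like polarizable continuum model of acetonitrile: the change of medium shifts the barrier by +2.2 kcal/mol. Taking the 203 counted steps of the class together, the barrier shifts by a median of +4.1 kcal/mol, in eight of ten steps by +1.7 kcal/mol to +6.3 kcal/mol; this step is one of the counted; it lies within that span. With a further step of the class in view, to get the barrier in the conductor-like model of acetonitrile, add 4.1 kcal/mol to the one in the gas phase; the margin on that is 2.4 kcal/mol, the farthest that the span runs from its median; the margin tells how well the one medium's barrier can stand in for the other's, nothing on the continuum model's accuracy; with 2.4 kcal/mol of margin on 4.1 kcal/mol, eight cases of ten share the sign of the shift, while its size runs from +1.7 kcal/mol to +6.3 kcal/mol. On the present step 6.4 kcal/mol plus 4.1 kcal/mol comes out at 10.5 kcal/mol, and the calculation in the conductor-like model of acetonitrile has 8.6 kcal/mol; the two lie 1.9 kcal/mol apart, inside the margin; had nothing been added, 2.2 kcal/mol would lie between the two.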